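In `N#CC[C:1](CC#N)=[S+:7][O-:6].CO[C:9]#[C:2]C>>CO[C:9]1=[C:2](C)[C:1](CC#N)(CC#N)[S:7][O:6]1`, which of the two new bonds, C1-C2 or O6-C9, forms first? As drawn, from left to right, this step is a 1,3-dipolar cycloaddition of a sulfine (a thiocarbonyl oxide) to an alkyne. Partner A is `N#CC[C:1](CC#N)=[S+:7][O-:6]`, which bears C1, O6 and S7, and partner B is `C[C:2]#[C:9]OC`, which bears C2 and C9.

C1 carries two methylene groups, each ending in a cyano group, and is doubly bonded to S7, which holds O6. On the alkyne, C2 bears a methyl group and C9 a methoxy group. Two bonds form: C1-C2 and O6-C9. C1-S7 drops to a single bond, and the triple bond C2-C9 ends as a double bond. The product is a five-membered ring with sulfur and oxygen next to each other.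

By bond order is meant the Wiberg bond order in the IAO basis, by charge the IAO charge, at B3LYP-D3(BJ)/def2-SVP. Do the new bonds arise in one sweep, and how far has each come at the saddle point? The path has a single stage, and the optimised structure has C1-C2 at 2.09 Å and O6-C9 at 2.66 Å at the transition state. For comparison, the ring has a C1-C2 distance of 1.52 Å at the product end of the path and an O6-C9 distance of 1.36 Å. In bond-order terms, the bond order of C1-C2 at the transition state, 0.41, is larger than that of O6-C9, 0.15. C1-C2 has made 41% of its change in bond order at the transition state, while O6-C9 has made 14% of its change in bond order. Along the path C1-C2 changes before O6-C9, and this is an early transition state. And the bonds that are losing order? The same structure has a C1-S7 bond order of 1.24 at the transition state and a C2-C9 bond order of 2.24.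

Energies come next. The level is ωB97X-D/def2-TZVP//B3LYP-D3(BJ)/def2-SVP in the gas phase, the energies are given in free energy (low modes after Grimme, 1 atm) and a barrier is counted from the separated molecules, unless something else is named. Which partner supplies the electrons? The gap from the HOMO of partner B to the LUMO of partner A at B3LYP-D3(BJ)/def2-SVP, 3.0 eV, is smaller than the gap from the HOMO of partner A to the LUMO of partner B at B3LYP-D3(BJ)/def2-SVP, 9.3 eV, and partner B has given up 0.24 e of charge at the transition state. What does bending each partner cost? The electronic distortion energy of partner A at B3LYP-D3(BJ)/def2-SVP in the gas phase, 16.6 kcal/mol, is larger than that of partner B, 12.4 kcal/mol. The calculation also finds an electronic interaction energy of -24.1 kcal/mol between the two distorted partners at the transition state at B3LYP-D3(BJ)/def2-SVP in the gas phase.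

How high is the climb? The calculation gives a barrier of 34.1 kcal/mol above the separated molecules, in free energy (low modes after Grimme, 1 atm) at ωB97X-D/def2-TZVP//B3LYP-D3(BJ)/def2-SVP in the gas phase. Where does the step end? The step closes with a reaction energy that comes to -42.0 kcal/mol between the separate, relaxed molecules of the two sides, in free energy (low modes after Grimme, 1 atm) at ωB97X-D/def2-TZVP//B3LYP-D3(BJ)/def2-SVP in the gas phase.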